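Look at the two structures with me. The forecaster thought at once of an aldehyde carbon-hydrogen bond adding across a carbon-carbon double bond. That much you can read off the drawing yourself. The reactant `O=C(NC[C:6](O)=[CH2:8])[CH:9]=O` carries an aldehyde at one end and an enol at the other, joined through an amide nitrogen and a methylene group. In the product `O=C1NC[C:6](O)([CH3:8])[C:9]1=O` the former H9 sits on C8, now a methyl carbon. C9 is joined to C6, so a five-membered lactam ring has closed.

Which bonds must change? C9-H9 breaks, C8-H9 forms, C6-C9 forms, and C6-C8 drops to a single bond.

How did the forecaster get from there to a barrier? The forecaster reasoned that so few atoms take part that the step would count as a four-electron event, and it thought such events intrinsically costly. It expected the hydroxyl group on C6 and the amide carbonyl next to C9 to take up opposite charges, and it reasoned that this push and pull should bring the cost down. The forecaster argued that the tether would keep the two ends close to each other. Even so, it expected the breaking of a strong aldehyde bond to hydrogen to leave the climb costly.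

And the look of the saddle point? The forecaster judged the reaction to be energy-releasing, so that the transition state should not come late. It pictured the hydrogen about midway between its two carbons, with the breaking bond expected to be somewhat stretched and the forming bond expected to be slightly longer than that. From this the forecaster concluded that the transition state would be central.

Now to the calculation, geometry before energy. At the saddle point the reacting atoms C6, C8, H9 and C9 form a ring of four atoms. Take the bond that is being given up. In the optimised structures you find C9-H9 at 1.11 Å at the reactant end of the path and then C9-H9 at 1.25 Å at the transition state. On this length, the forecast of 1.38 Å for C9-H9 came out 0.13 Å too long, which counts as a hit. What about the bond that receives the hydrogen? The saddle point has C8-H9 at 1.60 Å, and the path ends with C8-H9 at 1.10 Å at the product end of the path. The blind forecast of 1.42 Å for C8-H9 at the transition state came out 0.18 Å too short. The ring-closing bond stands as C6-C9 at 1.73 Å.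

How high is the saddle point? A word on conventions: energies are given in electronic energy at B3LYP-D3(BJ)/def2-SVP in the gas phase, unless something else is named, and a barrier is counted from the minimum at the reactant end of the path. The climb comes out as a 53.3 kcal/mol barrier in electronic energy above the minimum at the reactant end of the path at B3LYP-D3(BJ)/def2-SVP in the gas phase. Here the blind forecast of 45.0 kcal/mol for the barrier in electronic energy above the minimum at the reactant end of the path at B3LYP-D3(BJ)/def2-SVP in the gas phase came out 8.3 kcal/mol too low.

How far along the change is the molecule at the top? You need one more convention: the bond orders are of Wiberg's kind, in the IAO basis and the charges are IAO charges. Bond by bond, C6-C9 has covered 67% of the way to its product bond order at the transition state, while C9-H9 has covered 36% of the way to its product bond order. For the hydrogen's new bond, C8-H9 has covered 28% of the way to its product bond order. Over all of them, the three forming and breaking bonds have made 44% of their change in bond order on average. As to where the saddle point lies, the blind forecast that the transition state would be central holds: this is a central transition state.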